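`C/[CH:1]=[N+:5](/C(N)=O)[O-:6]`

Question: in the ring closure of an N-substituted nitrone to its oxaziridine, what does replacing the dihydroxymethyl group on N5 by a carbamoyl group do to the barrier and to the transition state?

How high is the barrier in each of the two members, and what does the saddle point look like in each? The answer starts from the structures. The carbamoyl member is `C/[CH:1]=[N+:5](/C(N)=O)[O-:6]>>C[CH:1]1[O:6][N:5]1C(N)=O`, and the dihydroxymethyl member is `C/[CH:1]=[N+:5](/C(O)O)[O-:6]>>C[CH:1]1[O:6][N:5]1C(O)O`. In both, C1 carries a methyl group and a hydrogen, N5 holds the formal positive charge and O6 the formal negative charge. The oxygen swings over to the carbon: C1-O6 forms, and C1-N5 drops to a single bond. The reacting atoms C1, N5 and O6 make a ring of three atoms at the transition state.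

The varied group is attached directly to N5. That atom sits in the ring being made and is bonded to both ends of the new bond, while it makes no new bond itself. In one member the carbon on N5 is a carbonyl carbon bearing an amino group; in the other it is a saturated carbon bearing two hydroxyl groups. Everything else in the two molecules is identical as drawn.

For the energies, energies are given in electronic energy at ωB97M-V/def2-TZVP//B3LYP-D3(BJ)/def2-SVP in the gas phase, unless something else is named, and a barrier is counted from the minimum at the reactant end of the path. As for the barrier, going from the dihydroxymethyl member to the carbamoyl member lowers the barrier in electronic energy above the minimum at the reactant end of the path at ωB97M-V/def2-TZVP//B3LYP-D3(BJ)/def2-SVP in the gas phase by 4.2 kcal/mol, from 52.1 kcal/mol to 47.9 kcal/mol.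

Next comes the transition state of each member. Only one bond is made in this step, and the question about it is how long it is at the saddle point. In the optimised structures, C1-O6 at the transition state of the dihydroxymethyl member, 2.00 Å, and that bond at the transition state of the carbamoyl member, 1.98 Å, are about the same. Where along the path does the saddle point lie? On this, the transition state is early in both members.

Where does the step end in each case? The computed result is that the reaction energy in electronic energy between the minima at the two ends of the path at ωB97M-V/def2-TZVP//B3LYP-D3(BJ)/def2-SVP in the gas phase for the dihydroxymethyl member, 9.0 kcal/mol, and that for the carbamoyl member, 8.9 kcal/mol, are about the same.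

What do the barriers look like at the level of the geometries themselves? There the carbamoyl member has a barrier of 51.5 kcal/mol in electronic energy above the minimum at the reactant end of the path at B3LYP-D3(BJ)/def2-SVP in the gas phase for the carbamoyl member. The dihydroxymethyl member has a barrier of 57.0 kcal/mol in electronic energy above the minimum at the reactant end of the path at B3LYP-D3(BJ)/def2-SVP in the gas phase for the dihydroxymethyl member.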